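Let us begin with what the forecaster could see: two structures and the bonds that change. It could see no number of any calculation. We draw the same thing on the board: `CO/[CH:6]=[CH:9]\[CH:1]=[CH2:8].c1coc([CH:4]=[O:2])n1>>CO[C@@H:6]1[CH:9]=[CH:1][CH2:8][C@H:4](c2ncco2)[O:2]1`. As drawn, from left to right, this step is a hetero-Diels-Alder reaction of a diene with a heterodienophile. Here partner A is `[CH2:8]=[CH:1]/[CH:9]=[CH:6]\OC`, which bears C1, C6, C8 and C9, and partner B is `[O:2]=[CH:4]c1ncco1`, which bears O2 and C4.

Let us read the drawing slowly. The methoxy group sits on C6, at one end of the four-carbon chain C6, C9, C1, C8, and C8 is the methylene end at the other. The aldehyde carbon C4 carries the oxazolyl ring, and its oxygen is O2. Two bonds form, C8-C4 and C6-O2, and the product has a ring of six atoms: C6, C9, C1, C8, C4 and O2. In that ring C1-C9 rises to a double bond. C8-C1 drops to a single bond. C9-C6 drops to a single bond, and so does C4-O2.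

Now we follow the forecaster from those structures. The forecaster reasoned that the methoxy group on C6 would make the remote end C8 the nucleophilic terminus. It reasoned that the oxazolyl ring would make C4 more electrophilic. It judged that C4 would pair with C8 and that O2 would pair with C6. The forecaster concluded that this pairing should be polar and should give a strongly asynchronous transition state. It expected C8-C4 to be well advanced, and it expected C6-O2 to be clearly longer and only beginning to form. The forecaster reasoned that an uncatalysed bimolecular step should pay an entropic penalty on top of its electronic barrier. The forecaster inferred that the transition state should be early, with the forming bonds still long and the ring still open.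

We turn to the calculation, and the level is ωB97M-V/def2-TZVP//B3LYP-D3(BJ)/def2-SVP in the gas phase, the energies are given in free energy (low modes after Grimme, 1 M) and a barrier is counted from the separated molecules, unless something else is named. For the height of the pass, the calculation gives a barrier that comes to 33.0 kcal/mol in free energy (low modes after Grimme, 1 M) above the separated molecules at ωB97M-V/def2-TZVP//B3LYP-D3(BJ)/def2-SVP in the gas phase. The blind forecast of 27.5 kcal/mol for the barrier in free energy (low modes after Grimme, 1 M) above the separated molecules at ωB97M-V/def2-TZVP//B3LYP-D3(BJ)/def2-SVP in the gas phase proved 5.5 kcal/mol too low. Next on the board comes a reaction energy that comes to -15.6 kcal/mol in free energy (low modes after Grimme, 1 M) between the separate, relaxed molecules of the two sides at ωB97M-V/def2-TZVP//B3LYP-D3(BJ)/def2-SVP in the gas phase.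

What does the pass itself look like? The calculation finds a single imaginary frequency of 476i cm-1, and the path has a single stage. Within that mode, C8-C4 makes up 59% of the stretching of the two forming bonds in the imaginary mode, and C6-O2 makes up 41% of the stretching of the two forming bonds in the imaginary mode.

Let us take the two new bonds one at a time. For the carbon-carbon bond we note C8-C4 at 1.54 Å at the product end of the path, and the optimised structure has C8-C4 at 2.08 Å at the transition state. The forecast of 2.05 Å for C8-C4 proved 0.03 Å too short, which counts as a hit. The carbon-oxygen bond goes on the board in the same way, with C6-O2 at 1.42 Å at the product end of the path and C6-O2 at 2.04 Å at the transition state. The forecast of 2.55 Å for C6-O2 proved 0.51 Å too long.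

We now need a second ruler, and the bond orders are of Wiberg's kind, in the IAO basis and the charges are IAO charges, at B3LYP-D3(BJ)/def2-SVP. Charge between the two molecules is worth a line. Partner A has given up 0.31 e of charge at the transition state, and partner B has taken up 0.31 e of charge at the transition state. Atom by atom, the aldehyde oxygen appears as O2 with a charge of -0.36 e at the reactant end of the path, and then as O2 with a charge of -0.47 e at the transition state. At the other end of that forming bond we write C6 with a charge of 0.08 e at the reactant end of the path, and then C6 with a charge of 0.22 e at the transition state.

Along the four-carbon chain the optimised structure carries a bond order of 1.51 for C1-C9, a bond order of 1.36 for C8-C1 and a bond order of 1.30 for C9-C6. At the aldehyde we read a bond order of 1.41 for C4-O2.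

That leaves the two forming bonds on this second ruler. The bond order of C8-C4 at the transition state, 0.47, is larger than that of C6-O2, 0.31. Counted as progress, C8-C4 stands at 47% of its change in bond order at the transition state, and C6-O2 stands at 33% of its change in bond order. On average the two forming bonds stand at 40% of their change in bond order, and the calculation has a synchronicity of 0.82 at the transition state. The blind forecast that the transition state would be early holds: this is an early transition state.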